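For the reaction `N#Cc1ccc(/[CH:9]=[CH:3]/[O:6][CH2:8][C:1]#[CH:7])cc1>>N#Cc1ccc([C@H:9]([CH:7]=[C:1]=[CH2:8])[CH:3]=[O:6])cc1`, which bonds are made and broken, and how far along its path does the saddle point of this step lie among the steps of its class?

The bond to be made is C9-C7, and the bond to be broken is O6-C8. The step drawn here, read from left to right, is a propargyl Claisen-type [3,3]-sigmatropic rearrangement to an allene.

The reactant is an ether. O6 links two carbon chains. On one side stands C3, which is double-bonded to C9. On the other side stands the methylene carbon C8, which carries C1, and C1 is joined by a triple bond to C7, the terminal carbon of the alkyne. C9 bears one hydrogen and a benzene ring, C3 bears one hydrogen, C8 bears two, C1 bears none and C7 bears one. The benzene ring carries a cyano group para to the ring carbon attached to C9, so one of the two atoms of the new bond stands directly on the para-cyanophenyl group.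

The atoms fall into two units of three: C9, C3 and O6 in one, C8, C1 and C7 in the other. As O6-C8 breaks, the link through oxygen is lost, and the new bond C9-C7 joins the two units at their outer ends. Four further bonds change order. C3-O6 rises to a double bond, and C9-C3 drops to a single bond, so C3 ends as an aldehyde carbon with O6 as its oxygen. C8-C1 rises to a double bond, and C1-C7 drops from a triple to a double bond, so C7, C1 and C8 end as an allene with C8 as its methylene end. In the product, C9 carries four different groups: one hydrogen, the para-cyanophenyl group, the aldehyde carbon C3 and the allene carbon C7. It is drawn as a stereocentre of one defined configuration. At the saddle point, the reacting atoms C9, C3, O6, C8, C1 and C7 form a ring of six atoms.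

Counted from the minimum at the reactant end of the path, the energies are electronic, at B3LYP-D3(BJ)/def2-SVP in the gas phase; how far a bond has come is measured by the share made of its change in Wiberg bond order from end to end of the path. The step has a barrier of 26.9 kcal/mol and a reaction energy of -18.9 kcal/mol. At the saddle point C9-C7 measures 2.25 Å (bond order 0.30) and O6-C8 measures 1.86 Å (bond order 0.47). The 190 steps of its class, computed alike, have a median of 38% for how far the two forming and breaking bonds have come at the saddle point, and eight of ten lie between 35% and 41%; here it is 40% on the mean: this step lies at the upper edge of that span, within a point of its end. Up to a reaction energy of -24.2 kcal/mol, their median, these steps make up the more downhill half, with saddle points at a median of 37%; the other half at 40%: in this class the bonds have come less far at the saddle points of the more downhill steps; this step is of the less downhill half. Beside two other classes computed alike, from the most downhill on, each with its median reaction energy and the median of how far the bonds have come at its saddle points: 154 steps of the kind a 1,3-dipolar cycloaddition of an azide to an alkyne: -66.5 kcal/mol, 22%; this step's own class, 190 steps: -24.2 kcal/mol, 38%; 76 steps of the kind an uncatalysed transfer of two hydrogens from an alcohol to an imine: +3.8 kcal/mol, 52%. Within 3 points of the median of this step's class: there lie eight of ten or more of its steps, and so much a next step of the class has to allow for; less far the more downhill that next step is.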